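`CC(=O)/[CH:3]=[N+:9](/C)[O-:2].C/[CH:1]=[CH:6]/OC(F)(F)F`

Start with what stays the same in both reactions. You have one dipole, `CC(=O)/[CH:3]=[N+:9](/C)[O-:2]`, with a carbonyl group on C3 and a methyl group on N9. You also have an alkene with a methyl group on C1. C3-C1 forms and O2-C6 forms, so a five-membered ring closes. In that ring C3-N9 drops to a single bond, and C1-C6 drops to a single bond too.

What is different? One group, the one on C6. One alkene is `C/[CH:1]=[CH:6]/OC(F)(F)F`, with a trifluoromethoxy group, and the other is `C/[CH:1]=[CH:6]/CC#N`, with a cyanomethyl group. O2-C6 forms at C6, so the change sits right on a reacting atom. Written out, the trifluoromethoxy reaction is `CC(=O)/[CH:3]=[N+:9](/C)[O-:2].C/[CH:1]=[CH:6]/OC(F)(F)F>>CC(=O)[C@H:3]1[N:9](C)[O:2][C@@H:6](OC(F)(F)F)[C@@H:1]1C`, and the cyanomethyl reaction is `CC(=O)/[CH:3]=[N+:9](/C)[O-:2].C/[CH:1]=[CH:6]/CC#N>>CC(=O)[C@H:3]1[N:9](C)[O:2][C@@H:6](CC#N)[C@@H:1]1C`.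

So what should you ask? How high is each barrier? What does each transition state look like at C6, and at its neighbour C1? Where does each reaction end?

Begin with the energy. What follows is electronic energy at ωB97M-V/def2-TZVP on geometries from B3LYP-D3(BJ)/def2-SVP in the gas phase, with each barrier counted from the separated molecules, wherever nothing else is named. For the barrier, going from the trifluoromethoxy member to the cyanomethyl member raises the barrier in electronic energy above the separated molecules at ωB97M-V/def2-TZVP//B3LYP-D3(BJ)/def2-SVP in the gas phase by 1.3 kcal/mol, from 13.8 kcal/mol to 15.1 kcal/mol.

Now go to the transition states and take the new bonds one at a time. By bond order is meant the Wiberg bond order in the IAO basis, by charge the IAO charge, at B3LYP-D3(BJ)/def2-SVP. The group stands on C6, and the bond to ask about next is O2-C6. What charge sits at its carbon end? The charge on C6 at the transition state of the cyanomethyl member, -0.07 e, is more negative than that at the transition state of the trifluoromethoxy member, 0.10 e.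

Now turn to C3-C1 and look at its alkene end. What charge does C1 carry? The charge on C1 at the transition state of the trifluoromethoxy member, -0.17 e, is more negative than that at the transition state of the cyanomethyl member, -0.14 e.

And what about the dipole's atoms, and the progress of the two new bonds? The two members are about the same in the mean share of their change in bond order that the two forming bonds have made, the charge on C3, the charge on O2 and the synchronicity, all at the transition state. Where on the path do these saddle points stand? The transition state is early in both members.

Where does each step end, once the ring is closed? The reaction energy in electronic energy between the separate, relaxed molecules of the two sides at ωB97M-V/def2-TZVP//B3LYP-D3(BJ)/def2-SVP in the gas phase for the trifluoromethoxy member, -38.6 kcal/mol, is lower than that for the cyanomethyl member, -33.8 kcal/mol.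

Now put the two barriers side by side once again, and judge for yourself how the two sets of numbers compare: the barrier in electronic energy above the separated molecules at B3LYP-D3(BJ)/def2-SVP in the gas phase for the trifluoromethoxy member, 9.4 kcal/mol, is lower than that for the cyanomethyl member, 10.6 kcal/mol.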